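Take the drawing: `O=c1o[cH:7][cH:9][cH:4][c:3]1C(F)(F)F.COB(OC)[C:6]#[CH:1]>>COB(OC)[C:6]1=[CH:1][C@:3]2(C(F)(F)F)C(=O)O[C@H:7]1[CH:9]=[CH:4]2`. What does it show at the reacting atoms? C3 carries the trifluoromethyl group and stands next to the lactone carbonyl carbon. C7 stands next to the ring oxygen. C6 carries the boron with its two methoxy groups, and C1 carries a hydrogen. Two bonds form, C3-C1 and C7-C6, and C4-C9 rises to a double bond, while C1-C6 drops from a triple to a double bond, and C3-C4 and C7-C9 drop to single bonds.

As drawn, from left to right, this step is a Diels-Alder reaction of a 2-pyrone with an alkyne.

What could one say about the energy from this alone? The forecaster reasoned that the trifluoromethyl group and the lactone carbonyl would pull electron density out of the ring. It reasoned that the boron would do the same to the alkyne. It concluded that neither partner would be a strong donor. The forecaster expected an alkyne to be less compliant than an alkene, and it expected the ring to give up its delocalization. The barrier should then stand above that of a simple activated pair. The forecaster reasoned that two new sigma bonds replacing two pi bonds would be strongly favourable. It thought that the bridged lactone and the lost delocalization would eat up a good part of that gain.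

What does a height refer to here? The level is ωB97M-V/def2-TZVP//B3LYP-D3(BJ)/def2-SVP in the gas phase and the energies are given in electronic energy, unless something else is named; a barrier is counted from the separated molecules. The saddle point then stands at a 19.1 kcal/mol barrier in electronic energy above the separated molecules at ωB97M-V/def2-TZVP//B3LYP-D3(BJ)/def2-SVP in the gas phase. On the height of the climb, the blind forecast of 27.0 kcal/mol for the barrier in electronic energy above the separated molecules at ωB97M-V/def2-TZVP//B3LYP-D3(BJ)/def2-SVP in the gas phase lies 7.9 kcal/mol over the calculated value.

Is that the only number one may quote? Take the vibrational zero point: the calculation has a 19.8 kcal/mol barrier in electronic energy with zero-point energy above the separated molecules at ωB97M-V/def2-TZVP//B3LYP-D3(BJ)/def2-SVP in the gas phase. The enthalpy of activation is the heat content of the saddle point minus that of the separated molecules at constant pressure. This step shows a 19.3 kcal/mol barrier in enthalpy above the separated molecules at ωB97M-V/def2-TZVP//B3LYP-D3(BJ)/def2-SVP in the gas phase. And once free energy is asked for? The harmonic treatment yields a 33.2 kcal/mol barrier in free energy (harmonic, 1 atm) above the separated molecules at ωB97M-V/def2-TZVP//B3LYP-D3(BJ)/def2-SVP in the gas phase. Does the treatment of the low modes matter? The alternative treatment yields a 34.2 kcal/mol barrier in free energy (low modes after Grimme, 1 atm) above the separated molecules at ωB97M-V/def2-TZVP//B3LYP-D3(BJ)/def2-SVP in the gas phase. The standard state remains to be checked, and there the two treatments stand at a 31.3 kcal/mol barrier in free energy (harmonic, 1 M) above the separated molecules at ωB97M-V/def2-TZVP//B3LYP-D3(BJ)/def2-SVP in the gas phase and a 32.3 kcal/mol barrier in free energy (low modes after Grimme, 1 M) above the separated molecules at ωB97M-V/def2-TZVP//B3LYP-D3(BJ)/def2-SVP in the gas phase.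

What if the geometries stay and the level changes? On the geometries optimised at B3LYP-D3(BJ)/def2-SVP, the saddle point's and those of the minima on both sides, the barrier in electronic energy above the separated molecules in the gas phase comes to 14.5 kcal/mol at B3LYP-D3(BJ)/def2-SVP, 24.5 kcal/mol at B3LYP/6-31G(d), 19.5 kcal/mol at M06-2X/def2-TZVP and 19.1 kcal/mol at ωB97M-V/def2-TZVP. Taking the geometry's own level as the start, going from B3LYP-D3(BJ)/def2-SVP to B3LYP/6-31G(d)//B3LYP-D3(BJ)/def2-SVP, in electronic energy in the gas phase, raises the barrier, counted from the separated molecules, by 10.0 kcal/mol. From that same start, going from B3LYP-D3(BJ)/def2-SVP to M06-2X/def2-TZVP//B3LYP-D3(BJ)/def2-SVP, in electronic energy in the gas phase, raises the barrier, counted from the separated molecules, by 5.0 kcal/mol.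

Where does the step lead? The two sides show a -36.5 kcal/mol reaction energy in electronic energy between the separate, relaxed molecules of the two sides at ωB97M-V/def2-TZVP//B3LYP-D3(BJ)/def2-SVP in the gas phase. The blind forecast of -18.0 kcal/mol for the reaction energy in electronic energy between the separate, relaxed molecules of the two sides at ωB97M-V/def2-TZVP//B3LYP-D3(BJ)/def2-SVP in the gas phase lies 18.5 kcal/mol over the calculated value. The path has a -29.3 kcal/mol reaction energy in electronic energy between the minima at the two ends of the path at ωB97M-V/def2-TZVP//B3LYP-D3(BJ)/def2-SVP in the gas phase. It also has a -24.6 kcal/mol reaction energy in electronic energy between the minima at the two ends of the path at B3LYP-D3(BJ)/def2-SVP in the gas phase.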